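Study notes on one step, with the labels kept for later use: `CO[C@@H]1[C@@H]([N+](=O)[O-])[C@@H:3]2[C:1](=O)[O:8][C@H:9]1[CH:6]=[CH:5]2>>O=[C:1]=[O:8].CO[C@@H]1[C@@H]([N+](=O)[O-])[CH:3]=[CH:5][CH:6]=[CH:9]1`.

Seeing these structures, the forecaster pictured the lactone bridge between C3 and C9 leaving as carbon dioxide and the remaining ring becoming a conjugated diene.

As drawn, from left to right, this step is a retro-Diels-Alder loss of carbon dioxide from the bicyclic adduct of a 2-pyrone and an alkene.

Let me read the left side slowly, since I will want the atoms straight when I come back to this. C3 and C9 are the bridgeheads, linked by three two-atom bridges: C1 and O8, then C5 and C6, then the two substituted carbons. C1 carries the carbonyl oxygen. C5 and C6 carry the alkene. The carbon with the nitro group is joined to C3, and the carbon with the methoxy group is joined to C9. The right side holds carbon dioxide, built from C1, O8 and the carbonyl oxygen, plus a six-membered ring with two double bonds. As drawn, two bonds break: C3-C1 and C9-O8. C3-C5 rises to a double bond, C6-C9 rises to a double bond, O8-C1 rises to a double bond, and C5-C6 drops to a single bond. The two substituted carbons carry no changing bond as drawn.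

What should the step look like from the structures alone? The forecaster expected the formation of linear carbon dioxide and the split of one molecule into two to push the step along. The forecaster reasoned that a nitro group on the carbon beside C3 should slightly weaken C3-C1. It reasoned that the methoxy group on the carbon beside C9 should help C9-O8 loosen. Both effects should make the cleavage somewhat easier than in the unsubstituted parent. The forecaster concluded that the barrier should come out trimmed a little on that account. The forecaster judged the carbon-oxygen bond to be the more polar and the weaker of the two, so it expected that bond to be somewhat less stretched at the saddle point, a mistaken inference, since the weaker of two breaking bonds usually stretches further. It expected C3-C1 to run ahead, because that bond should have more to gain from the incipient conjugation with the alkene. Both breaking bonds should be stretched beyond their equilibrium values and stop short of full rupture. The forecaster concluded that the transition state should be central.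

Now the calculation, bond by bond. The optimised reactant has C3-C1 measuring 1.54 Å at the reactant end of the path. The saddle point shows C3-C1 measuring 1.84 Å at the transition state. The forecast of 2.25 Å for C3-C1 turned out 0.41 Å too long.

On to the oxygen end of the bridge, where the reactant has C9-O8 measuring 1.45 Å at the reactant end of the path. The saddle point has C9-O8 measuring 2.15 Å at the transition state. The forecast of 2.05 Å for C9-O8 turned out 0.10 Å too short, which counts as a hit.

Lengths are one measure, and bond orders are the next. The bond orders are of Wiberg's kind, in the IAO basis and the charges are IAO charges, at B3LYP-D3(BJ)/def2-SVP. The two breaking bonds come with a bond order of 0.54 for C3-C1 at the transition state and a bond order of 0.27 for C9-O8. Around the ring the same structure has a bond order of 1.27 for C3-C5, a bond order of 1.42 for C6-C9 and a bond order of 1.46 for C5-C6. In the departing unit there is a bond order of 1.53 for O8-C1.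

How far along is each breaking bond? C3-C1 stands at 41% of its change in bond order, and C9-O8 stands at 70% of its change in bond order. On average the two breaking bonds stand at 56% of their change in bond order. The blind forecast that the transition state would be central holds: this is a central transition state. Along the path C3-C1 lags behind C9-O8. The forecast that C3-C1 would run ahead, with C9-O8 the less stretched, does not hold. The path has a single stage.

Charges next, each atom at both points. The ring oxygen of the bridge goes with a charge of -0.33 e on O8 at the reactant end of the path and a charge of -0.42 e on O8 at the transition state. The carbonyl carbon goes with a charge of 0.51 e on C1 at the reactant end of the path and a charge of 0.54 e on C1 at the transition state.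

That leaves the energies. Unless the sentence names something else, read every energy as free energy (low modes after Grimme, 1 atm) at ωB97M-V/def2-TZVP on geometries from B3LYP-D3(BJ)/def2-SVP in the gas phase and every barrier as measured from the minimum at the reactant end of the path. For the step as a whole the calculation arrives at a reaction energy of -11.2 kcal/mol at ωB97M-V/def2-TZVP//B3LYP-D3(BJ)/def2-SVP in the gas phase, in free energy (low modes after Grimme, 1 atm), between the minima at the two ends of the path.

What do the continuum models do to the climb? Going from the gas phase to a conductor-like polarizable continuum model of acetonitrile at B3LYP-D3(BJ)/def2-SVP, in electronic energy, lowers the barrier, counted from the reactant at its lowest located minimum, by 1.1 kcal/mol. Going from the gas phase to a conductor-like polarizable continuum model of toluene at B3LYP-D3(BJ)/def2-SVP, in electronic energy, moves the barrier, counted from the reactant at its lowest located minimum, by 0.5 kcal/mol: the two values count as about the same.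

And how high is the saddle point itself? One set of structures, the saddle point and the minima on both sides as optimised at B3LYP-D3(BJ)/def2-SVP, gives a barrier in free energy (low modes after Grimme, 1 atm) above the minimum at the reactant end of the path in the gas phase of 29.7 kcal/mol at B3LYP-D3(BJ)/def2-SVP, 29.4 kcal/mol at B3LYP-D3(BJ)/6-31G(d), 27.5 kcal/mol at B3LYP-D3(BJ)/def2-TZVP, 37.3 kcal/mol at M06-2X/6-311+G(d,p) and 37.5 kcal/mol at ωB97M-V/def2-TZVP. The blind forecast of 27.0 kcal/mol for the barrier in free energy (low modes after Grimme, 1 atm) above the minimum at the reactant end of the path at ωB97M-V/def2-TZVP//B3LYP-D3(BJ)/def2-SVP in the gas phase turned out 10.5 kcal/mol too low.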